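Which atoms change partners in this step, and what sits on them?

Start with the groups on the reacting atoms, as the drawing gives them: `CCC[CH2:9][OH:4].N#CC[N:7]=[CH2:3]>>CCC[CH:9]=[O:4].N#CC[NH:7][CH3:3]`. The step drawn here, read from left to right, is an uncatalysed transfer of two hydrogens from an alcohol to an imine. On the left stands the alcohol, a straight chain of four carbons. Its end carbon, C9, carries a propyl group, the oxygen O4 and two hydrogens, one of them named H9. O4 carries H4. Beside it stands the imine. Its carbon C3 is a methylene end, double-bonded to N7, and N7 carries a methylene group that bears the cyano group. On the right stand two other molecules. One is butanal, an aldehyde in which C9 carries the propyl group, one hydrogen and O4. The other is an amine in which N7 carries the former H4, a methyl group made up of C3 and the former H9 with its two further hydrogens, and the cyano-bearing methylene. H9 passes from C9 to C3: H9-C9 breaks and H9-C3 forms. H4 passes from O4 to N7: O4-H4 breaks and H4-N7 forms. C9-O4 rises to a double bond, and C3-N7 drops to a single bond.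

The comparison is of electronic energies in the gas phase; a reaction energy is the difference between the separate, relaxed molecules of the two sides; one set of geometries, optimised at B3LYP-D3(BJ)/def2-SVP, serves both levels. For this step the calculation gives a reaction energy of -9.4 kcal/mol at M06-2X/def2-TZVP and of -10.5 kcal/mol at ωB97M-V/def2-TZVP, a shift of -1.1 kcal/mol. For this class (188 counted steps), the shift has its median at -1.2 kcal/mol; -1.6 kcal/mol to -0.9 kcal/mol holds eight of ten; this step is among those counted and lies inside that span. For a further step of this class, the class's rule gives that step's reaction energy at ωB97M-V/def2-TZVP as the one at M06-2X/def2-TZVP less 1.2 kcal/mol, usually to within 0.4 kcal/mol, as far as that span reaches from the median; it is the shift's spread that the margin measures: how near either level comes to the true value is another matter. This step by the rule: -9.4 kcal/mol less 1.2 kcal/mol comes to -10.6 kcal/mol, where ωB97M-V/def2-TZVP gives -10.5 kcal/mol; the two values lie 0.1 kcal/mol apart, inside the margin; the rule aside, 1.1 kcal/mol separates the value at M06-2X/def2-TZVP from the value at ωB97M-V/def2-TZVP.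

How often such an estimate holds was counted on some computed cases of the class; for further cases it may hold less often.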